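Begin with what the drawing of the step, `CC(C)(C)[C+]([CH:7]=[CH2:4])[CH:3]=[CH2:2]>>CC(C)(C)C1=[CH:3][CH2:2][CH2:4][CH+:7]1`, shows. The tert-butyl group sits on the central cationic carbon, and that carbon is bonded to C3 and C7. C3 carries the methylene end C2, and C7 carries the methylene end C4. C4-C2 forms. C3-C2 drops to a single bond, and so does C4-C7, while the bond from the central carbon to C3 rises to a double bond. The product holds a five-membered ring.

What would this closure cost? One would expect the open cation to need a shape in which its two ends face each other. The forecaster reasoned that the tert-butyl group would push the two vinyl arms apart (a mistake, as it pushes them away from itself and towards each other), and that the facing shape should therefore lie close to the lowest minimum. The main cost was expected to come from the new sigma bond starting to form while the conjugation was only partly interrupted. The forecaster reasoned that turning a pi bond into a sigma bond should make the step strongly downhill. It thought the tert-butyl group would lose some stabilisation of the charge, and the new ring was expected to cost a little as well. These effects should trim the energy released without removing it.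

What has to be fixed before any figure means something? To pin that down, the level is ωB97M-V/def2-TZVP//B3LYP-D3(BJ)/def2-SVP in the gas phase and the energies are given in electronic energy, unless something else is named; a barrier is counted from the reactant at its lowest located minimum. The saddle point comes with a barrier in electronic energy above the reactant at its lowest located minimum at ωB97M-V/def2-TZVP//B3LYP-D3(BJ)/def2-SVP in the gas phase that comes to 6.7 kcal/mol. For the height of the climb, the blind forecast of 14.0 kcal/mol for the barrier in electronic energy above the reactant at its lowest located minimum at ωB97M-V/def2-TZVP//B3LYP-D3(BJ)/def2-SVP in the gas phase was 7.3 kcal/mol too high. The two ends of the step are separated by a reaction energy of -22.2 kcal/mol in electronic energy between the separate, relaxed molecules of the two sides at ωB97M-V/def2-TZVP//B3LYP-D3(BJ)/def2-SVP in the gas phase. The blind forecast of -18.0 kcal/mol for the reaction energy in electronic energy between the separate, relaxed molecules of the two sides at ωB97M-V/def2-TZVP//B3LYP-D3(BJ)/def2-SVP in the gas phase was 4.2 kcal/mol too high.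

Is that the only figure that can be called the barrier? The zero-point correction leads to a barrier in electronic energy with zero-point energy above the reactant at its lowest located minimum at ωB97M-V/def2-TZVP//B3LYP-D3(BJ)/def2-SVP in the gas phase that comes to 6.3 kcal/mol. Enthalpy comes next, with a barrier in enthalpy above the reactant at its lowest located minimum at ωB97M-V/def2-TZVP//B3LYP-D3(BJ)/def2-SVP in the gas phase that comes to 5.6 kcal/mol. The free energy of activation is the difference in free energy between the saddle point and the reactant minimum. The harmonic treatment yields a barrier in free energy (harmonic, 1 atm) above the reactant at its lowest located minimum at ωB97M-V/def2-TZVP//B3LYP-D3(BJ)/def2-SVP in the gas phase that comes to 6.8 kcal/mol. Does the handling of the low modes matter? The calculation has a barrier in free energy (low modes after Grimme, 1 atm) above the reactant at its lowest located minimum at ωB97M-V/def2-TZVP//B3LYP-D3(BJ)/def2-SVP in the gas phase that comes to 6.8 kcal/mol. And the standard state? The harmonic treatment then has a barrier in free energy (harmonic, 1 M) above the reactant at its lowest located minimum at ωB97M-V/def2-TZVP//B3LYP-D3(BJ)/def2-SVP in the gas phase that comes to 6.8 kcal/mol, and the low-mode treatment has a barrier in free energy (low modes after Grimme, 1 M) above the reactant at its lowest located minimum at ωB97M-V/def2-TZVP//B3LYP-D3(BJ)/def2-SVP in the gas phase that comes to 6.8 kcal/mol.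

Does the figure depend on the functional and basis set? Keeping the structures of the saddle point and of the minima on both sides as B3LYP-D3(BJ)/def2-SVP gave them, the barrier in electronic energy above the reactant at its lowest located minimum in the gas phase is 7.8 kcal/mol at B3LYP-D3(BJ)/def2-SVP, 8.0 kcal/mol at B3LYP-D3(BJ)/def2-TZVP, 5.4 kcal/mol at PBE0-D3(BJ)/def2-TZVP, 7.7 kcal/mol at ωB97X-D/def2-TZVP and 6.7 kcal/mol at ωB97M-V/def2-TZVP. Taken one at a time, going from B3LYP-D3(BJ)/def2-SVP to B3LYP-D3(BJ)/def2-TZVP//B3LYP-D3(BJ)/def2-SVP, in electronic energy in the gas phase, moves the barrier, counted from the reactant at its lowest located minimum, by 0.2 kcal/mol, which counts as about the same. Next, going from B3LYP-D3(BJ)/def2-SVP to PBE0-D3(BJ)/def2-TZVP//B3LYP-D3(BJ)/def2-SVP, in electronic energy in the gas phase, lowers the barrier, counted from the reactant at its lowest located minimum, by 2.4 kcal/mol. Lastly, going from B3LYP-D3(BJ)/def2-SVP to ωB97X-D/def2-TZVP//B3LYP-D3(BJ)/def2-SVP, in electronic energy in the gas phase, moves the barrier, counted from the reactant at its lowest located minimum, by 0.1 kcal/mol, which counts as about the same.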